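What could the forecaster see? It saw the structures, the bonds that change, the level and the medium. It saw no number of the calculation: no energy, no length, no bond order. The step it faced is this: `CC(=O)c1ccc([N:9]2[CH2:1][CH2:2][C:5]2=O)cc1>>CC(=O)c1ccc([N:9]=[C:5]=O)cc1.[CH2:1]=[CH2:2]`.

What can anyone take from the drawing alone? On the left stands a four-membered ring with a carbonyl group in it, and the ring nitrogen carries an aryl group with an acetyl group para to that nitrogen. On the right stand an aryl isocyanate and ethylene. Two bonds break, C2-C5 and C1-N9. C2-C1 rises to a double bond, and N9-C5 rises to a double bond. As drawn, from left to right, this step is a [2+2] cycloreversion of a beta-lactam to an alkene and an isocyanate.

The drawing leaves open how high the climb is, how long the two breaking bonds are at the top, and where along the path that top lies. Here the forecaster had to reason.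

The forecaster reasoned that this step should be unfavourable as a concerted suprafacial process. It reasoned that the saddle point should come only after both breaking bonds had grown long. The forecaster argued that the amide-type nitrogen should push electron density toward the forming isocyanate as C2-C5 lengthens. It expected that heterolysis of C2-C5 would leave a fragment stabilised by the nitrogen, while a stretched C1-N9 would leave a poorly stabilised primary carbon. The forecaster concluded that C2-C5 should be the longer of the two at the saddle point. The forecaster judged that the para-acetylphenyl group on N9 should reduce the help of that nitrogen and should raise the barrier. The forecaster thought that conjugation of the aryl ring with the nascent isocyanate should partly make up for this. The forecaster reasoned that the step should cost energy overall. It inferred that the saddle point should resemble the products more than the reactant, and that it should be late.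

What has to be known now? Two distances, a height and a position on the path, each to be asked for in turn.

Take C2-C5 and ask what its distance is at each end of the question. The optimised structure has a C2-C5 distance of 1.54 Å at the reactant end of the path and a C2-C5 distance of 1.91 Å at the transition state. The forecast of 2.15 Å for C2-C5 was 0.24 Å too long.

Now the other ring bond that must go, C1-N9. Here the path has a C1-N9 distance of 1.47 Å at the reactant end of the path and a C1-N9 distance of 2.27 Å at the transition state. The forecast of 1.95 Å for C1-N9 was 0.32 Å too short. The forecast that C2-C5 would be the longer of the two at the saddle point does not hold: C1-N9 is the longer.

With the distances in hand, energy is the next unknown, and a convention has to come before any height. What follows is electronic energy at ωB97M-V/def2-TZVP on geometries from B3LYP-D3(BJ)/def2-SVP in the gas phase wherever nothing else is named, with each barrier counted from the minimum at the reactant end of the path. What separates the two ends of the path? For the overall change the calculation gives a reaction energy of 18.5 kcal/mol in electronic energy between the minima at the two ends of the path at ωB97M-V/def2-TZVP//B3LYP-D3(BJ)/def2-SVP in the gas phase.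

And how high is the climb to the top? One method alone would leave that question exposed, so several are worth asking. Keeping the structures of the saddle point and of the minima on both sides as B3LYP-D3(BJ)/def2-SVP gave them, the barrier in electronic energy above the minimum at the reactant end of the path in the gas phase is 58.5 kcal/mol at B3LYP-D3(BJ)/def2-SVP, 56.1 kcal/mol at B3LYP/6-31G(d), 60.6 kcal/mol at PBE0-D3(BJ)/def2-TZVP, 62.5 kcal/mol at ωB97X-D/6-311+G(d,p) and 60.8 kcal/mol at ωB97M-V/def2-TZVP. The blind forecast of 55.0 kcal/mol for the barrier in electronic energy above the minimum at the reactant end of the path at ωB97M-V/def2-TZVP//B3LYP-D3(BJ)/def2-SVP in the gas phase was 5.8 kcal/mol too low.

Does the path pause anywhere on the way up? The path runs in one stage. What motion carries the molecule across the top? The calculation finds a single imaginary frequency of 649i cm-1. Of the stretching of the two breaking bonds in the imaginary mode, C2-C5 makes up 85%.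

One question remains: how much of each bond is left up there, and how much of each new double bond is already present? A definition is needed before that can be asked. By bond order is meant the Wiberg bond order in the IAO basis, by charge the IAO charge, at B3LYP-D3(BJ)/def2-SVP. Of the two breaking bonds, the computed structure shows C2-C5 with a bond order of 0.45 at the transition state and C1-N9 with a bond order of 0.20. For the two bonds that end up double, it shows C2-C1 with a bond order of 1.43 and N9-C5 with a bond order of 1.49.

How far does that put each breaking bond along its own road? C2-C5 stands at 53% of its change in bond order, and C1-N9 stands at 80% of its change in bond order. The two breaking bonds have made 66% of their change in bond order on average. The blind forecast that the transition state would be late holds: the transition state is late.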